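`CC(C)C[N+:1](=[CH2:8])[CH-:6][CH:3]=[C:7](C)[CH3:4]>>CC(C)C[N:1]([CH3:8])/[CH:6]=[CH:3]\[C:7](C)=[CH2:4]`

`C[C:7](=[CH:3][CH-:6][N+:1](c1ccc([N+](=O)[O-])cc1)=[CH2:8])[CH3:4]>>C[C:7](/[CH:3]=[CH:6]\[N:1](c1ccc([N+](=O)[O-])cc1)[CH3:8])=[CH2:4]`

The two reactions drawn here belong to one class: read from left to right, each is a [1,6] shift of hydrogen from a methyl group, cis to the dipole on the far carbon of the vinyl group, to the methylene end of a vinyl azomethine ylide, giving an N-methyl-1-aminodiene.

The isobutyl member and the 4-nitrophenyl member differ at one position: the group on N1, an isobutyl group in the one and a 4-nitrophenyl group in the other. Each reactant is drawn with a formal positive charge on N1, a double bond from N1 to the methylene carbon C8, and a formal negative charge on C6, which is also bonded to N1. From C6 the chain runs to C3, which is double-bonded to C7, and C7 carries two methyl groups, one of which has C4 as its carbon. In both members the H4-C8 bond forms and the H4-C4 bond breaks in the same step, so H4 passes from C4 to C8. As drawn, N1-C8 and C7-C3 each drop to a single bond, while C3-C6 and C4-C7 each rise to a double bond.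

The varied group is bonded to N1, which stands next to C8, the carbon that gains H4, and next to C6. In the isobutyl member a methylene carbon links N1 to a branched carbon bearing two methyl groups. In the 4-nitrophenyl member a ring carbon is bonded directly to N1, and the nitro group stands at the opposite ring position, further off from the reacting atoms. Each product keeps its group on N1, has a methyl group on N1 built from C8, and carries a diene running through C6, C3, C7 and C4, with N1 attached at C6.

The barriers are given in electronic energy, all of them at B3LYP-D3(BJ)/def2-SVP; the two barriers have the same kind of zero: the reactant at its lowest located minimum; two barriers that lie 1.0 kcal/mol or less apart count as too close to call; each structure is the one optimised in the gas phase, with the solvent model added by a single-point calculation.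

The barriers in the gas phase are 7.3 kcal/mol for the isobutyl member and 3.6 kcal/mol for the 4-nitrophenyl member, a gap of 3.7 kcal/mol with the 4-nitrophenyl member as the lower.

In a conductor-like polarizable continuum model of acetonitrile the barrier is 8.0 kcal/mol for the isobutyl member and 4.0 kcal/mol for the 4-nitrophenyl member; the 4-nitrophenyl member's is the lower by 4.0 kcal/mol.

Set against the gas phase, the conductor-like model of acetonitrile moves the isobutyl member's barrier by +0.7 kcal/mol and the 4-nitrophenyl member's by +0.4 kcal/mol; the gap, the 4-nitrophenyl member's barrier less the isobutyl member's, goes from -3.7 kcal/mol to -4.0 kcal/mol: a move of 0.3 kcal/mol.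

Taking the counted pairs of the class together, 41 pairs of 49 reactions, barriers move by 0.4 kcal/mol in the median, gaps by 0.3 kcal/mol, each taken without its sign; in eight of ten pairs the gap moves by 0.5 kcal/mol at most; 23 of the pairs have a gap that is called in the gas phase: in the conductor-like model of acetonitrile the order is kept in 22 of these, turned round in none and too close to call in 1; this pair is among those counted.

If a further pair of this class is in question, take the gap in the gas phase as the estimate of the gap in the conductor-like model of acetonitrile, usually to within 0.5 kcal/mol; the barriers themselves move somewhat further: 0.4 kcal/mol in the median against 0.3 kcal/mol, less than twice as far; what is counted is what the change of medium does to a pair's gap, not the error of the continuum model.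

This pair's gap moves by 0.3 kcal/mol, within the allowance of 0.5 kcal/mol; the 4-nitrophenyl member has the lower barrier in the gas phase and in the conductor-like model of acetonitrile alike: the order holds.

How often such an estimate holds was counted on some computed cases of the class; for further cases it may hold less often.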